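`CC(=O)[N-:4]/[N+:8](C)=[N:1]/C.C/[CH:3]=[CH:9]/C>>CC(=O)[N:4]1[N:8](C)[N:1](C)[C@H:3](C)[C@H:9]1C`

`CC(=O)[N-:4]/[N+:8](C)=[N:1]/C.C/[CH:3]=[CH:9]/CC#N>>CC(=O)[N:4]1[N:8](C)[N:1](C)[C@H:3](C)[C@H:9]1CC#N`

Taken from left to right as drawn, the one reaction is a 1,3-dipolar cycloaddition of an azimine to an alkene and so is the other.

The methyl member and the cyanomethyl member have the same azimine on the left-hand side, a chain of three nitrogen atoms: N4 carries an acetyl group and the formal negative charge, N8 carries a methyl group and the formal positive charge, and N1, joined to N8 by a double bond, carries a methyl group. The alkene beside it has, in both members, a double bond between C3 and C9, with a methyl group on C3. The right-hand side of each reaction is one neutral molecule with a five-membered ring of N4, N8, N1, C3 and C9. For both members, two bonds form, N1-C3 and N4-C9. The N1-N8 double bond drops to a single bond, C3-C9 likewise drops to a single bond, and the formal charges on N4 and N8 are gone. The one group that is changed sits on C9: the methyl member has a methyl group there, the cyanomethyl member a cyanomethyl group. On both sides of each reaction this group stands directly on C9, an atom whose bonds change; on the right-hand side C9 is a ring carbon bonded to N4. In the cyanomethyl member, one methylene carbon separates the cyano group from C9.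

A reaction energy is, for both members, the difference between the separate, relaxed molecules of the two sides, left-hand side subtracted from right-hand side; two reaction energies within 1.0 kcal/mol of each other are too close to call; otherwise the more negative one is named as the lower; the reaction energies compared are electronic ones, from the single level B3LYP-D3(BJ)/def2-SVP; the structures of reactants and products were optimised once, in the gas phase, and both media use them.

In the gas phase the methyl member shows a reaction energy of -44.2 kcal/mol, the cyanomethyl member one of -48.5 kcal/mol: a difference of 4.3 kcal/mol, and the cyanomethyl member lies lower.

Taken in a conductor-like polarizable continuum model of acetonitrile, the reaction energy is -38.7 kcal/mol in the methyl member's case and -42.5 kcal/mol in the cyanomethyl member's; the difference comes to 3.8 kcal/mol, and the lower value belongs to the cyanomethyl member.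

The difference, the cyanomethyl member's reaction energy less the methyl member's, is what a formal exchange would cost or give: the cyanomethyl member's reaction forwards together with the methyl member's backwards.

Putting the conductor-like model of acetonitrile in place of the gas phase shifts the methyl member's reaction energy by +5.5 kcal/mol and the cyanomethyl member's by +6.0 kcal/mol; that takes the difference from -4.3 kcal/mol to -3.8 kcal/mol: a change of 0.5 kcal/mol.

For 289 pairs from 214 reactions of the class, by size, reaction energies shift by 6.1 kcal/mol in the median and differences change by 1.0 kcal/mol; eight in ten differences change by no more than 1.7 kcal/mol; for the 224 pairs that can be ranked in the gas phase, the ranking in the conductor-like model of acetonitrile is the same in 193, reversed in 1 and too close to call in 30; that count includes this pair.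

For a pair of the class that was not counted, the difference in the gas phase is kept as the estimate in the conductor-like model of acetonitrile, with 1.7 kcal/mol either way covering eight cases out of ten; the ranking is kept in 193 of 224 ranked pairs; one reaction energy alone shifts by 6.1 kcal/mol in the median, at least double the 1.0 kcal/mol of a difference; the accuracy of the continuum model is not what these counts test.

The rule, applied to this pair, misses by 0.5 kcal/mol, within the 1.7 kcal/mol allowed; the cyanomethyl member stays the lower member, in the gas phase and in the conductor-like model of acetonitrile.

How often such an estimate holds was counted on some computed cases of the class; for further cases it may hold less often.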